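Notes to self on the ring-opening of `C[C@:5]1(c2ccccc2F)[CH2:4][C:2](=O)[O:8]1`. Start with what is drawn. The reactant holds a four-membered ring made of O8, C2, C4 and C5. C5 carries a methyl group and a fluorophenyl group with the fluorine ortho to the point of attachment, and it is bonded to the ring oxygen O8. C4 is a plain methylene. C2 is the carbonyl carbon, with its own exocyclic oxygen, sitting between C4 and O8.

With labels the step is `C[C@:5]1(c2ccccc2F)[CH2:4][C:2](=O)[O:8]1>>C[C:5](c1ccccc1F)=[O:8].O=[C:2]=[CH2:4]`. The ring comes apart into two molecules. C4-C5 breaks and O8-C2 breaks. C5-O8 rises to a double bond, which leaves the aryl methyl ketone `C[C:5](=[O:8])c1ccccc1F`. C4-C2 rises to a double bond, which leaves `[CH2:4]=[C:2]=O`, where C2 holds two double bonds. The stereocentre at C5 is gone in the ketone, as C5 has only three neighbours there.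

The saddle point and the minima on both sides were optimised at B3LYP-D3(BJ)/def2-SVP; the other levels are single points on those structures.

Open questions for later reading. How high is the barrier at the geometry's own level? What do the other two levels give for it? What does each level give for the reaction energy? How large is the shift of each level against the geometry's own?

Convention before any energy: what follows is electronic energy at B3LYP-D3(BJ)/def2-SVP in the gas phase wherever nothing else is named, with each barrier counted from the reactant at its lowest located minimum.

For the opening of the ring the optimisation level yields a barrier of 48.7 kcal/mol in electronic energy above the reactant at its lowest located minimum at B3LYP-D3(BJ)/def2-SVP in the gas phase. Next in the row of levels comes a barrier of 57.1 kcal/mol in electronic energy above the reactant at its lowest located minimum at M06-2X/6-31G(d)//B3LYP-D3(BJ)/def2-SVP in the gas phase. The third level has a barrier of 58.7 kcal/mol in electronic energy above the reactant at its lowest located minimum at ωB97X-D/def2-SVP//B3LYP-D3(BJ)/def2-SVP in the gas phase.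

Now the two sides of the equation, lactone against ketone plus ketene. The calculation finds a reaction energy of 27.1 kcal/mol in electronic energy between the separate, relaxed molecules of the two sides at B3LYP-D3(BJ)/def2-SVP in the gas phase. The second level has a reaction energy of 32.4 kcal/mol in electronic energy between the separate, relaxed molecules of the two sides at M06-2X/6-31G(d)//B3LYP-D3(BJ)/def2-SVP in the gas phase. The third has a reaction energy of 33.0 kcal/mol in electronic energy between the separate, relaxed molecules of the two sides at ωB97X-D/def2-SVP//B3LYP-D3(BJ)/def2-SVP in the gas phase.

Then the shifts in the barrier, same order of levels. Set against B3LYP-D3(BJ)/def2-SVP, M06-2X/6-31G(d)//B3LYP-D3(BJ)/def2-SVP raises the barrier, counted from the reactant at its lowest located minimum, by 8.3 kcal/mol, both in electronic energy in the gas phase. Set against B3LYP-D3(BJ)/def2-SVP, ωB97X-D/def2-SVP//B3LYP-D3(BJ)/def2-SVP raises the barrier, counted from the reactant at its lowest located minimum, by 10.0 kcal/mol, both in electronic energy in the gas phase.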